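Here is what I am looking at: `c12cc(ccc2NC(=O)/C1=N\N=C1/N(C([C@H](S1)C)=O)C[CH:5]=[CH2:8])[N+](=O)[O-].C1CCCC(C1)[C:3]#[N+:4][O-:9]>>O=C1Nc2c(/C1=N/N=C1/S[C@@H](C(N1C[C@H:5]1[O:9][N:4]=[C:3]([CH2:8]1)C1CCCCC1)=O)C)cc([N+]([O-])=O)cc2`.

First thought, the forecaster's: this alkene should behave like an ordinary monosubstituted olefin. The forecaster saw the structures, the bonds that change, the method and the questions, but no number. The forecaster reasoned that a methylene spacer separated the alkene from the ring nitrogen. It expected only a mild inductive pull from that acylated nitrogen. The forecaster thought the cyclohexyl group on C3 would change little. The forecaster judged the nitro-substituted oxindole and hydrazone portion to be remote from the reacting atoms. It reasoned that this large polar unit could make contact with the incoming nitrile oxide. That contact should lower the energy against the isolated molecules. The forecaster reasoned that the nitrile oxide was high in energy. It concluded that the barrier should come out reduced by that contact.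

Next the forecaster pictured long forming bonds at the saddle point. It argued that C8 was accessible and that carbon-carbon overlap with C3 was favorable. So C8-C3 should be the shorter forming bond. The forecaster expected C5-O9 to stay longer at the more substituted carbon. It thought oxygen's smaller size would change nothing there.

I leave the forecast there. Now I read the drawing myself. In the reactants C8 is the terminal carbon of the alkene. C5 carries the methylene group on the ring nitrogen. C3 bears the cyclohexyl group and is joined to N4, and N4 is joined to O9.

Read left to right, the step is a cycloaddition of a nitrile oxide to a terminal alkene.

Two bonds form, C8-C3 and C5-O9. In the product C5, C8, C3, N4 and O9 make up one ring.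

Now the energies.

Behind both geometries and energies stands a neural network potential named OrbMol v2. The potential approximates ωB97M-V/def2-TZVPD. A small network taught on similar steps at the potential's target DFT level corrected both geometries and energies.

The measure is gas-phase electronic energy, from the separated molecules.

How high is the climb? This step carries a 10.5 kcal/mol barrier. The path started from one initial conformer.

The blind forecast of 10.0 kcal/mol for the barrier lies 0.5 kcal/mol under the calculated value.

I note the balance of the two sides as well. The step comes with a -49.5 kcal/mol reaction energy between the separate, relaxed molecules of both sides.

One note before I go on to the bonds: GFN2-xTB provided both the charges and the Wiberg bond orders.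

How far have the bonds come? The saddle point shows a C8-C3 bond order of 0.29 in the transition state beside a C5-O9 bond order of 0.21. Next I read a C8-C5 bond order of 1.67, a C3-N4 bond order of 2.10 and an N4-O9 bond order of 1.36.

I want a yardstick for the lengths, so I look at the product. There I read C8-C3 measuring 1.50 Å at the product end of the path and C5-O9 measuring 1.44 Å at the end of the path.

Now the saddle point again, one bond at a time. The new carbon-carbon bond shows C8-C3 of length 2.12 Å at the saddle.

The forecast of 2.23 Å for C8-C3 is 0.11 Å longer than the calculated value.

The new carbon-oxygen bond comes next, with C5-O9 of length 2.26 Å at the saddle point.

The guess of 2.38 Å for C5-O9 is 0.12 Å longer than the calculated value.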